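Trust the drawing before anything else, and only the drawing. The step as drawn: `C[c:8]1[cH:4][cH:5]c(=O)o[cH:9]1.O=[N+]([O-])c1ccc([C:7]#[CH:6])cc1>>C[C:8]1=[CH:4][C@H:5]2C(=O)O[C@@H:9]1[C:7](c1ccc([N+](=O)[O-])cc1)=[CH:6]2`

The ring of `C[c:8]1[cH:4][cH:5]c(=O)o[cH:9]1` is six-membered, and its atoms can be walked in turn. C5 carries one hydrogen and sits next to the carbonyl carbon of the lactone group. C9 carries one hydrogen and sits next to the ring oxygen. C8, the neighbour of C9, bears the methyl group, and C4, with one hydrogen, links C8 to C5. In `[CH:6]#[C:7]c1ccc([N+](=O)[O-])cc1`, C6 is the terminal carbon of the triple bond and keeps its hydrogen, while C7 bears the benzene ring with the nitro group at its opposite end.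

The step drawn here, read from left to right, is a Diels-Alder reaction of a 2-pyrone with an alkyne.

Comparing the two sides, two bonds form: C5-C6 and C9-C7. Each joins an atom of the ring to an atom of the triple bond. C6 goes to C5, next to the carbonyl carbon, and C7, with its nitrophenyl ring, goes to C9, next to the ring oxygen. C4-C8 rises to a double bond. C5-C4 and C8-C9 each drop to a single bond. C6-C7 stands as a double bond in the drawn product. The methyl group stays on C8, and the lactone group now spans C5 and C9.

For energies and distances, the terms of the calculation need stating. The level is B3LYP-D3(BJ)/def2-SVP in the gas phase and the energies are given in electronic energy, unless something else is named; a barrier is counted from the complex of the two partners. Bond orders are Wiberg bond orders in the IAO basis.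

Look at C5 and C6, then at C9 and C7. How wide are those two gaps on the way up? At 26% of the stretch of the path in which the bonds change the electronic energy at B3LYP-D3(BJ)/def2-SVP in the gas phase is 26.7 kcal/mol above the complex of the two partners, with C5-C6 at 2.27 Å (bond order 0.21), C9-C7 at 2.50 Å (0.13).

Where does the transition state lie? The transition state lies at 40% of the stretch of the path in which the bonds change.

How high is that saddle point? The calculation gives a barrier of 29.5 kcal/mol in electronic energy above the complex of the two partners at B3LYP-D3(BJ)/def2-SVP in the gas phase. Right beside it stands a barrier of 31.6 kcal/mol in electronic energy above the complex of the two partners at ωB97M-V/def2-TZVP//B3LYP-D3(BJ)/def2-SVP in the gas phase.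

Can a place on the path be taken as a measure of bond change? Judged by how far the bond changes have come at the transition state, 34% on average (under 40% early, over 60% late), the transition state is early; the per cent of the stretch says where it lies on the way, which is another measure.

Along the path the bonds change in one stage.

How do C5-C6 and C9-C7 stand where that stretch closes? At 100% of the stretch of the path in which the bonds change the electronic energy at B3LYP-D3(BJ)/def2-SVP in the gas phase is 13.5 kcal/mol below the complex of the two partners, with C5-C6 at 1.57 Å (bond order 0.96), C9-C7 at 1.61 Å (0.92). The point at 100% of that stretch is not the path's end: its energy stands 13.4 kcal/mol above the minimum at the product end of the path. In the calculation the step has a reaction energy of -26.9 kcal/mol in electronic energy between the minima at the two ends of the path at B3LYP-D3(BJ)/def2-SVP in the gas phase.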